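`Clc1c([C@H:3]([C:4](=[O:7])[NH:5][c:6]2cccc3cccnc23)[O:1]CC)cc(cc1)Cl`

We start at the board with the ring systems: a quinoline whose carbon C6 bonds to the amide nitrogen N5, and a dichlorophenyl ring hanging from C3. An amide links them. C3 also carries the ethoxy oxygen O1 and bonds to the carbonyl carbon C4, and C4 holds O7 and N5.

`Clc1c([C@H:3]([C:4](=[O:7])[NH:5][c:6]2cccc3cccnc23)[O:1]CC)cc(cc1)Cl`

We read the moving part straight away: it is C4-N5. No bond forms or breaks: this is a turn around the carbon-nitrogen bond in an N-aryl amide. We keep H5 on N5 and O7 on C4 in view as we follow the turn. The source of both geometries and energies is OrbMol v2, which is a neural network potential.

The forecaster had the drawing, the kind of step and a note on the starting form, and no number. It placed H5 away from O7, towards O1 and the quinoline ring nitrogen, and took those contacts, unopposed in the gas phase, to make the start an unusually deep minimum. It reasoned that turning about C4-N5 would chiefly cost the overlap between the nitrogen lone pair and the carbonyl, a price already trimmed in an anilide by the ring sharing that lone pair. Pulling H5 away from both acceptors added to the bill, and swinging the large bicyclic ring past the crowded C3 added strain, though pyramidalisation at N5 and twisting of the aryl ring would give part of it back. For the saddle point it pictured a clearly pyramidal N5 and a C4-N5 stretched towards a single bond, held short of that by retained conjugation with the aryl ring and the electron-poor carbonyl carbon. On those grounds it committed to a barrier well above that of a simple anilide.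

Now we turn to the calculation. OrbMol v2 was built to copy ωB97M-V/def2-TZVPD. At the start C6 stands on the side of O7, and at the end H5 does. Barriers count from the starting form, as gas-phase electronic energy. We locate a saddle point 14.3 kcal/mol above the start. The path was traced from one initial conformer. The end lies at -0.7 kcal/mol against the start, which counts as level.

We write the torsions side by side on the board. The dihedral angle O7-C4-N5-C6 is about -20° at the start, -101° in the transition state and about -175° at the end. The torsion O7-C4-N5-H5 is about -170° at the start, 122° in the transition state and about 5° at the end. At the transition state C6 and H5 straddle the carbonyl plane and lean away from O7. At the saddle point C4-N5 reads 1.43 Å; it is 1.36 Å at the start and 1.37 Å at the end. The angle sum at N5 moves from 351° through about 345° at the transition state to 360°.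

We then look at the neighbouring bonds. C3-C4 turns as well on the way: the torsion O1-C3-C4-O7 goes from about -150° at the start to -97° at the transition state and to about -15° at the end. C4-C3 moves from 1.54 Å at the start to 1.54 Å at the transition state and to 1.55 Å at the end. N5-C6 turns as well on the way. Only one of the two ways over the top was followed.

Now we score the forecast. The guess for the barrier, 21.0 kcal/mol, was 6.7 kcal/mol too high. The guess of 1.43 Å for the axis at the saddle point met the computed value.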